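Look at the groups on the reacting atoms in this step: `N#[C:4][C@H:2](N)[C:8](N)=[O:1]>>N#[C:4][O:1]/[C:8](N)=[CH:2]/N`. By its class are meant the steps of two public data sets, computed anew, that share its pattern of bonds formed, broken and changed in order between the same elements.

The reactant is an amide with a cyano group on the carbon next to its carbonyl. That carbon is C2, and you can count four different things on it: a hydrogen, an amino group, the cyano carbon C4 and the amide carbon C8. C2 is drawn as a stereocentre. What does C8 bear besides C2? An amino group and the oxygen O1, joined by a double bond. And C4? It has a single bond to C2 and a triple bond to its nitrogen. So the atoms C4, C2, C8 and O1 are bonded in that sequence, and the two ends of this chain, C4 and O1, share no bond in the reactant.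

Which bonds must change on the way to the product? Set the two sides next to each other. C4-O1 forms, joining the cyano carbon to the oxygen. C2-C4 breaks, so the cyano group is lost from C2 and stands on O1, with its triple bond to nitrogen drawn the same on both sides. C2-C8 rises to a double bond, and C8-O1 drops to a single bond. At the saddle point the reacting atoms form a ring of four atoms: C2, C8, O1 and C4.

What is new in the product? It is the cyanate of an enol: C8 now bears O1, its amino group and the double bond to C2, while C2 bears its amino group and its hydrogen.

The geometries come from B3LYP-D3(BJ)/def2-SVP; the barriers, electronic energies in the gas phase, count from the minimum at the reactant end of the path. Between B3LYP/def2-SVP and B3LYP-D3(BJ)/def2-SVP this step's barrier moves by +0.7 kcal/mol: from 79.1 kcal/mol to 79.8 kcal/mol. Of its class 241 steps are computed alike: for them that move has a median of +0.3 kcal/mol, and eight of ten lie between -0.4 kcal/mol and +0.7 kcal/mol: this step lies at the upper edge of that span. The class's median move, +0.3 kcal/mol, is small: what counts on a next step of this class computed alike is the allowance: the barrier at B3LYP/def2-SVP with the median added came within 0.7 kcal/mol of the barrier at B3LYP-D3(BJ)/def2-SVP in eight of ten or more of these steps. For this step the sum is 79.4 kcal/mol and the barrier at B3LYP-D3(BJ)/def2-SVP 79.8 kcal/mol: 0.4 kcal/mol apart, within the allowance; without the median added the miss is 0.7 kcal/mol; this step is one of the 241 steps counted.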